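Start with what the forecaster had in front of it: the structures, the bonds that change, the level, the medium and the question, and no number from the calculation. Here is the reaction as drawn: `COC(=O)[C:1]1=[C:6](C(=O)C(F)(F)F)[N:9](C)[C:4](=[O:10])[C:3]1=[O:2]>>COC(=O)[C:1](/[C:6](C(=O)C(F)(F)F)=[N:9]/C)=[C:3]=[O:2].[C-:4]#[O+:10]`. As drawn, from left to right, this step is a loss of carbon monoxide from a pyrrole-2,3-dione to an imidoylketene.

What can you read off the drawing? The ring has five atoms: C1, C6, N9, C4 and C3. C4 is bonded to N9 and C3, and it carries O10. C1 bears the ester group, C6 bears the trifluoroacetyl group, and N9 bears a methyl group. Two bonds break, N9-C4 and C4-C3, and C4 leaves with O10 as carbon monoxide. C3 keeps O2 and ends as the central carbon of the ketene. N9-C6 rises to a double bond, C3-C1 rises to a double bond and C4-O10 rises to a triple bond, while C1-C6 drops to a single bond.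

What would someone make of this with only that much to go on? The forecaster reasoned that C4-C3 was the weakest link in the ring because it joined two carbonyl carbons. It expected C4-C3 to be the more stretched bond at the transition state. The forecaster argued that N9-C4 would lengthen less, since the nitrogen would go on holding C4 until the ketene and imine had almost formed.

How high should the barrier be? The forecaster reasoned that extrusions from this kind of dione needed strong heating. It expected the ester and trifluoroacetyl groups to lower the barrier by stabilising the opened fragment. It expected the release of a small molecule to help the free energy as well. The forecaster concluded with a single figure for the barrier.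

And the transition state? The forecaster pictured it as central, with one bond mostly gone and the other only starting to go.

Now the calculation, where barriers are counted from the minimum at the reactant end of the path; unless something else is named they are given in free energy (low modes after Grimme, 1 M), in the gas phase, at ωB97M-V/def2-TZVP//B3LYP-D3(BJ)/def2-SVP. How high is the climb? The calculation gives a barrier of 33.0 kcal/mol in free energy (low modes after Grimme, 1 M) above the minimum at the reactant end of the path at ωB97M-V/def2-TZVP//B3LYP-D3(BJ)/def2-SVP in the gas phase. The blind forecast of 32.0 kcal/mol for the barrier in free energy (low modes after Grimme, 1 M) above the minimum at the reactant end of the path at ωB97M-V/def2-TZVP//B3LYP-D3(BJ)/def2-SVP in the gas phase came out 1.0 kcal/mol too low, which counts as a hit. And the balance of the whole step? It comes with a 16.2 kcal/mol reaction energy in free energy (low modes after Grimme, 1 M) between the minima at the two ends of the path at ωB97M-V/def2-TZVP//B3LYP-D3(BJ)/def2-SVP in the gas phase.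

Next, the saddle point itself, which has a single imaginary frequency of 182i cm-1. The path runs in one stage.

Take the bond to nitrogen: the optimised structures have N9-C4 at 1.41 Å at the reactant end of the path and N9-C4 at 2.14 Å at the transition state. The forecast of 1.62 Å for N9-C4 came out 0.52 Å too short.

Now the bond between the two carbonyl carbons, where you find C4-C3 at 1.58 Å at the reactant end of the path and C4-C3 at 2.31 Å at the transition state. The forecast of 2.05 Å for C4-C3 came out 0.26 Å too short.

What motion carries the molecule over the top? Of the stretching of the two breaking bonds in the imaginary mode, N9-C4 makes up 38%, and of the stretching of the two breaking bonds in the imaginary mode, C4-C3 makes up 62%.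

Now the electrons. By bond order is meant the Wiberg bond order in the IAO basis, by charge the IAO charge, at B3LYP-D3(BJ)/def2-SVP. Read the saddle point bond by bond, and you see an N9-C4 bond order of 0.27 at the transition state and a C4-C3 bond order of 0.22. Around them the chain shows an N9-C6 bond order of 1.76, a C3-C1 bond order of 1.41 and a C1-C6 bond order of 1.09. How far have the two breaking bonds come? On average the two breaking bonds stand at 75% of their change in bond order, with a synchronicity of 0.99 at the transition state. The two bonds break more evenly than in the forecaster's picture of one mostly gone and the other only starting to go. The blind forecast that the transition state would be central does not hold: this is a late transition state.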